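Groups at the reacting atoms first, read from `[CH2:1]=[S+:8][O-:5].C[C:4]#[C:2]c1cccnc1>>C[C:4]1=[C:2](c2cccnc2)[CH2:1][S:8][O:5]1`. On the left is a three-atom chain. C1 is a methylene end with two hydrogens and no other substituent, double-bonded to S8, and S8 has O5 as its other neighbour. As drawn, S8 bears a formal plus charge and O5 a formal minus charge, so note that this partner comes in as a charge-separated drawing. On the right is an internal alkyne with no hydrogen on either triple-bonded carbon. C4 carries a methyl group. C2 carries a pyridine ring, and the ring carbon attached to C2 is separated from the ring nitrogen by one ring carbon.

Now the product, to see which end goes where. C1 is attached to C2, the carbon with the pyridine ring. O5 is attached to C4, the carbon with the methyl group. Reading round the product, the ring runs C4, C2, C1, S8, O5 and back to C4, so it has five atoms, with C4 and C2 as its double bond. The methyl group and the pyridine ring stay on their carbons, now as substituents on that ring double bond. C1 is a ring methylene between C2 and S8. S8 sits between C1 and O5, and neither atom has a formal charge any more. Every bond drawn on the left still connects the same atoms on the right, and two new bonds join the partners in the same step. In the calculation, the reacting atoms form a ring of five atoms at the saddle point.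

Each number in a solvent rests on single points at the gas-phase geometries, in electronic energy at B3LYP-D3(BJ)/def2-SVP, and is set against the gas phase; the barrier is counted from the complex of the two partners; up to 0.5 kcal/mol counts as about the same. The calculation puts this step at a barrier of 21.5 kcal/mol in the gas phase. For acetonitrile, the conductor-like model raises the barrier by 0.8 kcal/mol; SMD leaves it unchanged to the tenth of a kcal/mol: the second counts as about the same as in the gas phase. For toluene, the conductor-like model raises the barrier by 0.5 kcal/mol; SMD lowers it by 0.2 kcal/mol: both count as about the same as in the gas phase. In the conductor-like model the barrier comes out about the same in acetonitrile and in toluene: 0.3 kcal/mol apart. Charges are IAO charges. The labelled atoms are C1, S8 and O5 of the three-atom chain and C2 and C4 of the alkyne; C1-C2 and O5-C4 form, C1-S8 drops to a single bond, and C2-C4 drops to a double bond. The labelled atoms bear 0.38 e less charge, whatever its sign, at the transition state than at the reactant end of the path. Of every 100 steps computed alike whose labelled atoms bear over 0.10 e less charge, signs aside, at the transition state, acetonitrile in the conductor-like model lowers the barrier in 30, leaves it about the same in 35 and raises it in 35: this step is one of the 35 with the higher barrier; in SMD acetonitrile leaves this step's barrier about the same.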